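Let us begin with the bonds that change in this step: `CCCC(=O)[N:7]1[CH:1]=[CH:3][CH2:8]1>>CCCC(=O)/[N:7]=[CH:1]/[CH:3]=[CH2:8]`. N7-C8 breaks. N7-C1 rises to a double bond, C3-C8 rises to a double bond, and C1-C3 drops to a single bond.

Now the reactant on its own, `CCCC(=O)[N:7]1[CH:1]=[CH:3][CH2:8]1`. It holds a four-membered ring. Going round that ring we meet N7, C1, C3, C8 and then N7 again. C1 and C3 share the double bond of the ring, C8 is the methylene carbon, and N7 bears the acyl group, a carbonyl with a propyl chain. Across the arrow stands `[CH2:8]=[CH:3]/[CH:1]=[N:7]/C(=O)CCC`, an open chain with N7, C1, C3 and C8 in a row and C8 as a methylene end. C1 stands between N7 and C3 on both sides of the arrow, and C3 stands between C1 and C8. N7 and C8, neighbours in the ring, sit at the two ends of the chain. The acyl group is drawn on N7 on both sides, and we leave it out of our story from here on.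

The step drawn here, read from left to right, is a ring opening of N-acyl-2-azetines to N-acyl-1-azadienes.

What the drawing leaves open is the path from the ring to the chain, and for that we turn to the calculation. One note on the bookkeeping: the charges are IAO charges and the bond orders are of Wiberg's kind, in the IAO basis. And for the energies, what follows is electronic energy at B3LYP-D3(BJ)/def2-SVP in the gas phase, with each barrier counted from the minimum at the reactant end of the path, wherever nothing else is named.

Our eye goes to N7 and C8, the pair joined by the bond drawn as breaking. How long is N7-C8 in the middle of the stretch, and what does that spot cost?

50% of the way along the stretch of the path in which the bonds change, the electronic energy at B3LYP-D3(BJ)/def2-SVP in the gas phase lies 35.2 kcal/mol above the minimum at the reactant end of the path; N7-C8 measures 2.01 Å (bond order 0.63).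

Where does the transition state lie?

The transition state comes at 56% of the stretch of the path in which the bonds change.

How high is it?

The step faces a barrier that comes to 35.7 kcal/mol in electronic energy above the minimum at the reactant end of the path at B3LYP-D3(BJ)/def2-SVP in the gas phase. Right beside it stands a barrier that comes to 36.8 kcal/mol in electronic energy above the minimum at the reactant end of the path at ωB97M-V/def2-TZVP//B3LYP-D3(BJ)/def2-SVP in the gas phase.

How far has the bond change come at that saddle point?

Judged by how far the bond change has come at the transition state, 46% (under 40% early, over 60% late), the transition state is central; the per cent of the stretch says where it lies on the way, which is another measure.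

And N7-C8 on its own?

N7-C8 is half changed at 58% of the stretch of the path in which the bonds change. The path runs in one stage.

We walk on along the path and look once more at the distance between N7 and C8.

77% of the way along the stretch of the path in which the bonds change, the electronic energy at B3LYP-D3(BJ)/def2-SVP in the gas phase lies 29.7 kcal/mol above the minimum at the reactant end of the path; N7-C8 measures 2.20 Å (bond order 0.29). At 77% of that stretch the path is not yet at its end: the energy there lies 40.3 kcal/mol above the minimum at the product end of the path. The step as a whole has a -10.6 kcal/mol reaction energy in electronic energy between the minima at the two ends of the path at B3LYP-D3(BJ)/def2-SVP in the gas phase.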